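`c1ccc(-c2ccc(OC[C:6](Cn3cnnn3)=[O:2])cc2)cc1.[IrH+:5]1<-2<-3<-4<-5(<-[c-]6([c]5(C)[c]2(C)[c]3([c]64C)C)C)<-[NH:3](CC[O:1]1)C`

Next to the metal Ir5 sit a ring of methylated carbons, the hydrogen H5, and the atoms N3 and O1, which a carbon chain joins, with the hydrogen H3 on N3. The partner is a ketone whose carbonyl carbon C6 bears O2 and lies between a biphenyloxymethyl group and a tetrazolylmethyl group: `c1ccc(-c2ccc(OC[C:6](Cn3cnnn3)=[O:2])cc2)cc1.[IrH+:5]1<-2<-3<-4<-5(<-[c-]6([c]5(C)[c]2(C)[c]3([c]64C)C)C)<-[NH:3](CC[O:1]1)C>>c1ccc(-c2ccc(OC[C@@H:6](Cn3cnnn3)[OH:2])cc2)cc1.[Ir+:5]<-1<-2<-3<-45([N:3](CC[O:1]5)C)<-[c]5(C)[c]4(C)[c]1(C)[c]3([c-]25C)C`. In the starting complex Ir5 bears pentamethylcyclopentadienyl and an amino alkoxide. The step is the reduction of a carbonyl group by an iridium hydride and the amine bound beside it. The whole is neutral, as the charges drawn on the metal and on its ring cancel. The neural network potential OrbMol v2 provided the energies and coordinates. In the drawing C6-H5 and O2-H3 form while Ir5-H5 and N3-H3 break. This is one step of the cycle, from a complex treated as formed. At the start and at the end the two drawn molecules form one complex.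

The forecaster was given the structures, the type of step, the method and a remark on the start, and no number. The forecaster took the metal centre for an electron-rich, neutral hydride, with the methylated ring and the alkoxide oxygen O1 pushing density onto Ir5 and making H5 strongly hydridic. It read the proton H3 on N3 as polarised and ready to go to O2, and it pictured one concerted transfer away from the metal through a ring of Ir5, H5, C6, O2, H3 and N3, with the hydride leading and the proton lagging behind. It judged the ketone activated, as the aryloxy oxygen on one flank and the tetrazole nitrogen on the other withdraw electrons and leave C6 unusually electrophilic, and from this it drew a low barrier and an early-to-middle saddle point. It took the start for a hydrogen-bonded encounter complex with H3 already engaging O2, a stabilisation that adds a little to a barrier counted from that minimum. At the transition state it pictured the forming bond between C6 and H5 as still long and Ir5-H5 as stretched only modestly, as heavy-metal hydride bonds lengthen little until the hydrogen is largely transferred. It saw the metal fragment left behind as an unsaturated amido alkoxide, partly rescued by donation from nitrogen and oxygen, and with strong new bonds to hydrogen and an alcohol able to hydrogen-bond to the amido nitrogen or O1, it judged the step mildly downhill.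

OrbMol v2 approximates ωB97M-V/def2-TZVPD, and a small network trained at that level on like steps corrected its electronic energies. Zero-point energy is missing from the electronic energies, and a hydrogen moves in this step. Counting starts at the starting minimum, with gas-phase electronic energy. This step has a barrier of 7.6 kcal/mol. A single arrangement and conformer of the partners was followed, and a lower one may exist. The guess for the barrier, 9.0 kcal/mol, was 1.4 kcal/mol too high. Counted from the start, the final form is 8.3 kcal/mol lower, and this step carries a return barrier of 15.9 kcal/mol. The guess for end minus start, -5.0 kcal/mol, lay 3.3 kcal/mol too high. The saddle point belongs to the move of the hydride, with the proton still on nitrogen. C6-H5 passes from 1.46 Å at the top to 1.09 Å at the finish. On C6-H5 at the saddle the forecaster gave 1.60 Å, which is 0.14 Å too long. Ir5-H5 runs from 1.60 Å at the outset to 1.69 Å at the top. For Ir5-H5 in the transition structure the forecast stood at 1.72 Å, 0.03 Å too long. At the outset N3-H3 is 1.02 Å, at the top 1.03 Å. The saddle-point length of O2-H3 is left out, as the method fixes it less well. At the finish O2-H3 measures 0.99 Å. The angle Ir5-H5-C6 is 157° at the top, and the angle N3-H3-O2 is 152° at the top. O2-C6 is 1.21 Å at the outset, 1.25 Å at the top and 1.40 Å at the finish. Ir5-N3 runs from 2.15 Å at the outset to 2.14 Å at the top and to 1.99 Å at the finish, and at the outset Ir5-O1 is 2.08 Å, at the top 2.04 Å, at the finish 1.95 Å.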